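Start with the groups on the reacting atoms of the two partners. In `CC[C:1]#[N+:9][N-:2]C` the reacting part is the three-atom unit C1, N9 and N2. C1 carries an ethyl group, N2 carries a methyl group, and N9 sits between them with no group of its own. As drawn, N9 bears the plus charge and N2 the minus charge. In `[CH2:6]=[C:4](C#N)C#N` the double bond runs between C4 and C6. C4 carries both cyano groups, and C6 is a bare methylene end with two hydrogens.

Each end of the three-atom unit has to meet one end of the double bond, and that can happen in two ways. On the path called substituted carbon at nitrogen, written out as `CC[C:1]#[N+:9][N-:2]C.N#C[C:4](C#N)=[CH2:6]>>CC[C:1]1=[N:9][N:2](C)[C:4](C#N)(C#N)[CH2:6]1`, C1-C6 forms and N2-C4 forms. This gives `CCC1=NN(C)C(C#N)(C#N)C1`, with the two cyano groups on the ring carbon next to the nitrogen that bears the methyl group. On the path called substituted carbon at carbon, written out as `CC[C:1]#[N+:9][N-:2]C.N#C[C:4](C#N)=[CH2:6]>>CC[C:1]1=[N:9][N:2](C)[CH2:6][C:4]1(C#N)C#N`, C1-C4 forms and N2-C6 forms. This gives `CC[C:1]1=[N:9][N:2](C)[CH2:6][C:4]1(C#N)C#N`, with the two cyano groups on the ring carbon next to C1. On both paths C4-C6 drops to a single bond, C1-N9 drops from a triple to a double bond, and the new ring has five atoms.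

What would one look for in the structures alone? The forecaster reasoned that the occupied orbital of the three-atom unit would meet the empty orbital of the alkene. The forecaster thought that C1 would be the end with the larger coefficient. It thought that the empty orbital of the alkene would be concentrated on C6. The forecaster reasoned that matching large with large would pair C1 with C6 and N2 with C4. It judged that the other pairing would be a mismatch in coefficients. The forecaster expected that the substituted carbon at nitrogen path would have the lower barrier by a clear margin.

For all the energies that come next, the level is ωB97M-V/def2-TZVP//B3LYP-D3(BJ)/def2-SVP in the gas phase and the energies are given in electronic energy, unless something else is named; a barrier is counted from the separated molecules. The blind forecast that the substituted carbon at nitrogen path would have the lower barrier does not hold: the barrier in electronic energy above the separated molecules at ωB97M-V/def2-TZVP//B3LYP-D3(BJ)/def2-SVP in the gas phase on the substituted carbon at nitrogen path, -6.2 kcal/mol, is higher than that on the substituted carbon at carbon path, -8.3 kcal/mol. On the size of the gap, the blind forecast of 3.5 kcal/mol for the gap by which the substituted carbon at nitrogen path would lie below the other, both barriers taken in electronic energy above the separated molecules at ωB97M-V/def2-TZVP//B3LYP-D3(BJ)/def2-SVP in the gas phase, came out 5.6 kcal/mol too large.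

Now for the transition states themselves, where the reacting atoms form a ring of five on each path. The bond orders are of Wiberg's kind, in the IAO basis, at B3LYP-D3(BJ)/def2-SVP. The optimised structure shows lengths of 2.39 Å for C1-C6 and 2.87 Å for N2-C4 at the transition state of the substituted carbon at nitrogen path and a synchronicity of 0.43 at the transition state of the substituted carbon at nitrogen path. Its rival has lengths of 2.64 Å for C1-C4 and 2.06 Å for N2-C6 at the transition state of the substituted carbon at carbon path and a synchronicity of 0.48 at the transition state of the substituted carbon at carbon path. At the transition state of the substituted carbon at carbon path, C1-C4 is less advanced than N2-C6. The transition state is early in both paths.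

The two ring products are isomers, with the same atoms joined in a different order. Turning to these rings, the reaction energy in electronic energy between the separate, relaxed molecules of the two sides at ωB97M-V/def2-TZVP//B3LYP-D3(BJ)/def2-SVP in the gas phase on the substituted carbon at carbon path, -67.4 kcal/mol, and that on the substituted carbon at nitrogen path, -67.6 kcal/mol, are about the same.

Back at the two saddle points, the substituted carbon at carbon path is favoured over the substituted carbon at nitrogen path, of the paths computed. In the calculation, the barrier in electronic energy above the separated molecules at ωB97M-V/def2-TZVP//B3LYP-D3(BJ)/def2-SVP in the gas phase of the substituted carbon at nitrogen path lies 2.1 kcal/mol above that of the substituted carbon at carbon path. The geometry step has energies of its own. The barrier in electronic energy above the separated molecules at B3LYP-D3(BJ)/def2-SVP in the gas phase on the substituted carbon at carbon path, -11.0 kcal/mol, and that on the substituted carbon at nitrogen path, -10.7 kcal/mol, are about the same.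

How far have the new bonds come at each saddle point? The mean share of their change in bond order that the two forming bonds have made at the transition state of the substituted carbon at nitrogen path, 7%, is smaller than that at the transition state of the substituted carbon at carbon path, 20%. Does that share go along with the barrier here?

In this pair the lower barrier in electronic energy above the separated molecules at ωB97M-V/def2-TZVP//B3LYP-D3(BJ)/def2-SVP in the gas phase goes with the larger mean share of their change in bond order that the two forming bonds have made at the transition state.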